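In the reaction as drawn, `F[C:5](=[CH2:2])[CH:4]=[O:6].CO[C:9](OC)=[CH2:1]>>CO[C:9]1(OC)[CH2:2][C:5](F)=[CH:4][O:6][CH2:1]1`, a fluorine sits on C5 and two methoxy groups sit on C9. As drawn, from left to right, this step is a hetero-Diels-Alder reaction of a heterodiene with an alkene. The heterodiene is `[CH2:2]=[C:5](F)[CH:4]=[O:6]`: a chain of four atoms, C2, C5, C4 and O6, with a carbon-carbon double bond between the methylene end C2 and C5, and a carbon-oxygen double bond between the aldehyde carbon C4 and O6. C5 carries the fluorine, and C4 carries one hydrogen. The two double bonds are joined through the single bond C5-C4. The alkene is `[CH2:1]=[C:9](OC)OC`: C9 bears both methoxy groups and no hydrogen, and the other alkene carbon, C1, is a methylene end. The termini of the four-atom chain are C2 and O6, and these are the atoms that bond to the alkene. C2 bonds to the substituted alkene carbon C9, and O6 bonds to the methylene end C1. Thus C2-C9 forms and O6-C1 forms: two new bonds, one carbon-carbon and one carbon-oxygen. In the same step, C2-C5 drops to a single bond, C4-O6 drops to a single bond and C9-C1 drops to a single bond, while C5-C4 rises to a double bond. The product `CO[C:9]1(OC)[CH2:1][O:6][CH:4]=[C:5](F)[CH2:2]1` holds a new six-membered ring of five carbons and one oxygen. Its one double bond carries the fluorine at C5, C9 is a ring carbon bearing both methoxy groups, and O6 is now a ring oxygen between C4 and C1. Counted from the separated molecules: electronic energies, gas phase, geometries from B3LYP-D3(BJ)/def2-SVP throughout. The barrier of this step: 29.1 kcal/mol at B3LYP-D3(BJ)/def2-SVP; 34.0 kcal/mol at B3LYP-D3(BJ)/def2-TZVP; the move, +4.9 kcal/mol. Of its class 153 steps are computed alike: for them that move has a median of +3.8 kcal/mol, and eight of ten lie between +3.0 kcal/mol and +4.5 kcal/mol: this step lies over the upper end of that span. A next step of this class computed alike: its barrier at B3LYP-D3(BJ)/def2-SVP plus the class's median, give or take 0.8 kcal/mol, is what to expect at B3LYP-D3(BJ)/def2-TZVP: it held in eight of ten or more of these steps. This step's own sum, 32.9 kcal/mol, misses its barrier at B3LYP-D3(BJ)/def2-TZVP by 1.1 kcal/mol: more than the allowance; taken as it is, the barrier at B3LYP-D3(BJ)/def2-SVP misses that at B3LYP-D3(BJ)/def2-TZVP by 4.9 kcal/mol; this step is itself among the 153 steps counted.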